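The forecaster thought at once of a four-centre exchange. Read off the drawings, `C=[CH:2][O:3]C` meets `N/[CH:8]=[CH:6]\N` and gives `C=[CH:2][C@@H:8](N)[C@@H:6](N)[O:3]C`. C2-C8 forms, O3-C6 forms, and C2-O3 breaks, while the vinyl group on C2 is drawn as a double bond on both sides. For naming, partner A is `C=[CH:2][O:3]C`, which bears C2 and O3, and partner B is `N/[CH:8]=[CH:6]\N`, which bears C6 and C8.

What did the forecaster make of the height of the climb? It reasoned that the reorganisation would be confined to the four atoms C2, O3, C6 and C8. The forecaster judged such an exchange to be electronically disfavoured, so it expected a high barrier unless polarisation helped. It thought that the diamine could push electron density into the vinyl ether as the carbon-carbon bond began. The amino group on C6 was expected to steady positive character there as the oxygen came near. Against this, the forecaster argued that a vinylic carbon should be reluctant to let an alkoxide-like fragment go. It also expected such a fragment to find only weak support with no medium around it. Weighing these, the forecaster guessed a barrier above ordinary pericyclic values and below that of an entirely forbidden exchange.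

What of the geometry? The forecaster expected the breaking carbon-oxygen bond to be stretched but not severed. The new contact of the oxygen with C6 should be somewhat longer than that, the forecaster reasoned, since the oxygen transfer would trail the carbon-carbon bond. With the bond changes pictured as partial and alike in extent, the forecaster guessed a central transition state.

Now to the optimised saddle point, where the reacting atoms form a ring of four atoms. The bond that is given up starts from a C2-O3 distance of 1.34 Å at the reactant end of the path, and the saddle point has a C2-O3 distance of 1.62 Å at the transition state. On this length, the forecast of 1.95 Å for C2-O3 came out 0.33 Å too long.

How close has the oxygen come to its new carbon? The calculation finds an O3-C6 distance of 2.13 Å, on the way to an O3-C6 distance of 1.44 Å at the product end of the path. The blind forecast of 2.05 Å for O3-C6 at the transition state came out 0.08 Å too short, which counts as a hit.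

How far along are the bonds? A word on terms: by bond order is meant the Wiberg bond order in the IAO basis, by charge the IAO charge, at B3LYP-D3(BJ)/def2-SVP. In these terms C2-C8 has covered 84% of the way to its product bond order at the transition state, O3-C6 has covered 24% of the way to its product bond order, and C2-O3 has covered 42% of the way to its product bond order. These bond changes are less alike in extent than the forecaster pictured. Computed over them all, on average the three forming and breaking bonds stand at 50% of their change in bond order. As to where the saddle point lies on the path, the blind forecast that the transition state would be central holds: the transition state is central.

How high is the climb? The convention comes in here: what follows is electronic energy at ωB97M-V/def2-TZVP on geometries from B3LYP-D3(BJ)/def2-SVP in the gas phase wherever nothing else is named, with each barrier counted from the complex of the two partners. The step ends with a reaction energy in electronic energy between the minima at the two ends of the path at ωB97M-V/def2-TZVP//B3LYP-D3(BJ)/def2-SVP in the gas phase that comes to -11.7 kcal/mol. Across the three methods, the barrier in electronic energy above the complex of the two partners in the gas phase, always with the saddle point and the minima on both sides as optimised at B3LYP-D3(BJ)/def2-SVP, comes to 49.5 kcal/mol at B3LYP-D3(BJ)/def2-SVP, 56.5 kcal/mol at M06-2X/def2-TZVP and 52.5 kcal/mol at ωB97M-V/def2-TZVP. Regarding the height, the blind forecast of 43.0 kcal/mol for the barrier in electronic energy above the complex of the two partners at ωB97M-V/def2-TZVP//B3LYP-D3(BJ)/def2-SVP in the gas phase came out 9.5 kcal/mol too low.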